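What can be read off the drawings before any energy is known? The diene `[CH2:5]=[CH:4][C:7](=[CH2:9])Cl` carries a chlorine on C7, an inner carbon, and its ends C5 and C9 are plain methylene carbons. The partner `CC(=O)/[CH:1]=[CH:6]/Cl` has an acetyl group on C1 and a chlorine on C6. C5-C6 forms and C9-C1 forms, C4-C7 rises to a double bond, C4-C5, C7-C9 and C1-C6 drop to single bonds, and the product `CC(=O)[C@@H]1CC(Cl)=CC[C@H]1Cl` is a six-membered ring. At the saddle point the reacting atoms form a ring of six, exo and with the acetyl carbonyl group s-cis to the C1-C6 double bond.

How high would one guess the climb to be? The forecaster reasoned that the acetyl group on C1 makes the enone a good partner for the diene. It reasoned that the chlorine on C6 sits on a carbon of a forming bond and should push the barrier up. The chlorine on C7 was expected to act mildly. The forecaster thought that the exo approach and the placing of C1 relative to C7 would each add something. For the reaction energy the forecaster reasoned that two pi bonds are traded for two sigma bonds, and it expected the substituents to take a bit away from the energy released.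

What must be fixed before a number means anything? The convention: energies are given in electronic energy at ωB97M-V/def2-TZVP//B3LYP-D3(BJ)/def2-SVP in the gas phase, unless something else is named, and a barrier is counted from the separated molecules. The saddle point then stands at an 18.2 kcal/mol barrier in electronic energy above the separated molecules at ωB97M-V/def2-TZVP//B3LYP-D3(BJ)/def2-SVP in the gas phase. The blind forecast of 19.0 kcal/mol for the barrier in electronic energy above the separated molecules at ωB97M-V/def2-TZVP//B3LYP-D3(BJ)/def2-SVP in the gas phase was 0.8 kcal/mol too high, which counts as a hit. On the other side of the hill, the blind forecast of -38.0 kcal/mol for the reaction energy in electronic energy between the separate, relaxed molecules of the two sides at ωB97M-V/def2-TZVP//B3LYP-D3(BJ)/def2-SVP in the gas phase was 11.1 kcal/mol too high.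

Which kind of energy is meant? Going from electronic energy to electronic energy with zero-point energy at B3LYP-D3(BJ)/def2-SVP in the gas phase raises the barrier, counted from the separated molecules, by 1.6 kcal/mol. Next, going from electronic energy to enthalpy at B3LYP-D3(BJ)/def2-SVP in the gas phase moves the barrier, counted from the separated molecules, by 0.9 kcal/mol, which counts as about the same. The free energy is another matter: going from electronic energy to free energy (harmonic, 1 atm) at B3LYP-D3(BJ)/def2-SVP in the gas phase raises the barrier, counted from the separated molecules, by 14.9 kcal/mol. With the low modes treated differently, the calculation arrives at a 33.9 kcal/mol barrier in free energy (low modes after Grimme, 1 atm) above the separated molecules at ωB97M-V/def2-TZVP//B3LYP-D3(BJ)/def2-SVP in the gas phase. The standard state of a free energy for dissolved species is a fixed concentration of one mole per litre for each of them, in place of a fixed gas pressure. On that footing the same saddle point has a 31.3 kcal/mol barrier in free energy (harmonic, 1 M) above the separated molecules at ωB97M-V/def2-TZVP//B3LYP-D3(BJ)/def2-SVP in the gas phase.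

What do other levels make of the same geometries? With the saddle point and the minima on both sides kept as optimised at B3LYP-D3(BJ)/def2-SVP, the barrier in electronic energy above the separated molecules in the gas phase comes to 11.9 kcal/mol at B3LYP-D3(BJ)/def2-SVP, 10.9 kcal/mol at B3LYP-D3(BJ)/6-31G(d), 15.0 kcal/mol at M06-2X/6-311+G(d,p), 14.0 kcal/mol at M06-2X/6-31G(d) and 18.2 kcal/mol at ωB97M-V/def2-TZVP. And a surrounding medium? For the polar case, going from the gas phase to the SMD (solvation model based on density) continuum model of acetonitrile at B3LYP-D3(BJ)/def2-SVP, in electronic energy, moves the barrier, counted from the separated molecules, by 0.1 kcal/mol, which counts as about the same.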